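`C[N:5](C)Cc1ccco1.C=C[CH2:9][F:8]`

On N5 of `C[N:5](C)Cc1ccco1` sit two methyl groups and a methylene group that links it to a furan ring, and N5 bears no hydrogen. On C9 of `C=C[CH2:9][F:8]` sit the fluorine F8 and two hydrogens, and next to C9 stands a vinyl group. The step as drawn is `C[N:5](C)Cc1ccco1.C=C[CH2:9][F:8]>>C=C[CH2:9][N+:5](C)(C)Cc1ccco1.[F-:8]`. N5-C9 forms and C9-F8 breaks; two neutral molecules go in, and the products carry formal charges, positive on N5 and negative on F8 as fluoride. The step drawn here, read from left to right, is a Menshutkin reaction (an amine with an alkyl halide).

How high is the barrier of this one saddle point? Is the answer a single number, or does it move with the kind of energy and with the level?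

The level is ωB97M-V/def2-TZVP//B3LYP-D3(BJ)/ma-def2-SVP (with p functions on hydrogen) in a conductor-like polarizable continuum model of acetonitrile and the energies are given in electronic energy, unless something else is named; a barrier is counted from the separated molecules; the geometries were optimised in that medium too. On that convention the step has a barrier in electronic energy above the separated molecules at ωB97M-V/def2-TZVP//B3LYP-D3(BJ)/ma-def2-SVP (with p functions on hydrogen) in a conductor-like polarizable continuum model of acetonitrile that comes to 23.5 kcal/mol. Zero-point energy enters next, and the step shows a barrier in electronic energy with zero-point energy above the separated molecules at ωB97M-V/def2-TZVP//B3LYP-D3(BJ)/ma-def2-SVP (with p functions on hydrogen) in a conductor-like polarizable continuum model of acetonitrile that comes to 24.4 kcal/mol. Enthalpy is the next kind, and here the calculation finds a barrier in enthalpy above the separated molecules at ωB97M-V/def2-TZVP//B3LYP-D3(BJ)/ma-def2-SVP (with p functions on hydrogen) in a conductor-like polarizable continuum model of acetonitrile that comes to 24.4 kcal/mol. Free energy comes after it, with harmonic modes and a pressure as reference, and the step has a barrier in free energy (harmonic, 1 atm) above the separated molecules at ωB97M-V/def2-TZVP//B3LYP-D3(BJ)/ma-def2-SVP (with p functions on hydrogen) in a conductor-like polarizable continuum model of acetonitrile that comes to 36.2 kcal/mol. Next come the low modes, whose treatment gives the step a barrier in free energy (low modes after Grimme, 1 atm) above the separated molecules at ωB97M-V/def2-TZVP//B3LYP-D3(BJ)/ma-def2-SVP (with p functions on hydrogen) in a conductor-like polarizable continuum model of acetonitrile that comes to 37.1 kcal/mol. The standard state of a free energy of dissolved molecules is the reference concentration or pressure at which each species is counted. With a concentration as the standard state, the harmonic treatment gives a barrier in free energy (harmonic, 1 M) above the separated molecules at ωB97M-V/def2-TZVP//B3LYP-D3(BJ)/ma-def2-SVP (with p functions on hydrogen) in a conductor-like polarizable continuum model of acetonitrile that comes to 34.3 kcal/mol. The low-mode treatment at that standard state gives a barrier in free energy (low modes after Grimme, 1 M) above the separated molecules at ωB97M-V/def2-TZVP//B3LYP-D3(BJ)/ma-def2-SVP (with p functions on hydrogen) in a conductor-like polarizable continuum model of acetonitrile that comes to 35.2 kcal/mol.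

Back in electronic energy, the remaining question is the level of theory. Keeping the structures of the saddle point and of the minima on both sides as B3LYP-D3(BJ)/ma-def2-SVP (with p functions on hydrogen) gave them, the barrier in electronic energy above the separated molecules in a conductor-like polarizable continuum model of acetonitrile is 14.3 kcal/mol at B3LYP-D3(BJ)/ma-def2-SVP (with p functions on hydrogen), 17.7 kcal/mol at B3LYP-D3(BJ)/def2-TZVP, 22.2 kcal/mol at PBE0-D3(BJ)/def2-TZVP, 23.1 kcal/mol at ωB97X-D/def2-TZVP and 23.5 kcal/mol at ωB97M-V/def2-TZVP.

The step has a reaction energy in electronic energy between the minima at the two ends of the path at B3LYP-D3(BJ)/ma-def2-SVP (with p functions on hydrogen) in a conductor-like polarizable continuum model of acetonitrile that comes to -9.2 kcal/mol. It ends with a reaction energy in electronic energy between the minima at the two ends of the path at ωB97M-V/def2-TZVP//B3LYP-D3(BJ)/ma-def2-SVP (with p functions on hydrogen) in a conductor-like polarizable continuum model of acetonitrile that comes to -3.2 kcal/mol.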